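`O=[CH2:7].O=[C:2]=[N:5]O`

Start with what sits at the reacting atoms. Formaldehyde offers C7, a carbonyl carbon with its oxygen and two hydrogens, one of them H7. Its partner is an isocyanate with a hydroxyl group on the nitrogen N5; the carbon C2 stands between N5 and a carbonyl oxygen, double-bonded to both: `O=[CH2:7].O=[C:2]=[N:5]O>>O=[CH:2][N:5](O)[CH:7]=O`.

In this step a carbon-hydrogen bond forms, a carbon-nitrogen bond forms, a carbon-hydrogen bond breaks and a carbon-nitrogen double bond becomes a single bond; the steps of its class, steps that start from two molecules, taken from a public data set and computed anew, all share this pattern of bonds between the same elements. In the steps of one class the same bonds change and the same ones share an atom; the members have at most 9 non-hydrogen atoms.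

Labels now, for when I come back to this. N5-C7 forms between the isocyanate nitrogen and the formaldehyde carbon. C2-H7 forms at the isocyanate carbon. C7-H7 breaks, and C7 is left with one of its two hydrogens. On the isocyanate side both new bonds end on neighbouring atoms: N5 and C2 are the two ends of the double bond that changes. N5-C2 drops to a single bond. At the saddle point C2, H7, C7 and N5 form a ring of four atoms. What is new in the product `O=[CH:2][N:5](O)[CH:7]=O`: N5 carries two formyl groups beside its hydroxyl group, with C2 bearing the former H7 and C7 bearing its one remaining hydrogen.

Measured from the separated molecules, the two barriers share one level, B3LYP-D3(BJ)/def2-SVP, which also gave geometries and harmonic frequencies; each gas counts as ideal, 1 atm, 298.15 K; in this class two molecules meet at the saddle point. To reach a free energy of activation the electronic barrier is corrected for zero-point energy, for thermal enthalpy and, through minus the temperature times its change, for entropy. This step has an electronic barrier of 30.5 kcal/mol; in free energy it stands at 41.0 kcal/mol: a correction of +10.5 kcal/mol. By itself the entropy term is +11.5 kcal/mol: two molecules that moved freely are one unit at the saddle point, and that motion is now vibration. Among 31 steps of this class the correction runs from +10.3 kcal/mol to +13.1 kcal/mol in four cases of five, with +11.3 kcal/mol as its median; the step told here lies inside that range. The rule to carry over: electronic barrier plus 11.3 kcal/mol gives the barrier in free energy, within 1.8 kcal/mol for at least four in five counted steps. This step's own sum, 41.8 kcal/mol, misses the computed 41.0 kcal/mol by 0.8 kcal/mol: inside the margin.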